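Notes to self on `C=C[CH:3]([N:8](N)N)[NH:6][CH3:9]>>[H]/[N:6]=[CH:3]/C=C.N[N:8](N)[CH3:9]`. What sits where in the reactant `C=C[CH:3]([N:8](N)N)[NH:6][CH3:9]`: C3 is a carbon with one hydrogen, and it carries three groups, namely a vinyl group, the nitrogen N6 and the nitrogen N8. N6 has one hydrogen and the methyl carbon C9. N8 has two amino groups on it. So C3 is the link between the two nitrogens, and C9 hangs on one of them.

The products are `[H]/[N:6]=[CH:3]/C=C` and `N[N:8](N)[CH3:9]`. Setting the two sides next to each other gives the bond list. C9-N6 breaks. C9-N8 forms. N8-C3 breaks. C3-N6 rises to a double bond, which sits next to the vinyl group in the product. The reacting atoms C9, N6, C3 and N8 make a ring of four atoms at the saddle point, and the methyl group sits on the other nitrogen in the product.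

What would one guess from the drawing alone? The forecaster reasoned that a methyl carbon partly bonded to two nitrogens inside a small ring should be costly. It thought that the lone pairs on both nitrogens would ease the cost, with N8 attacking C9 and N6 pushing toward C3. The forecaster expected a small extra help from the vinyl group and from the two amino groups on N8, and it guessed a barrier on these grounds. For the geometry, the forecaster pictured the displacement at C9 as the driving event. It expected C9-N6 to be strongly stretched and N8-C3 to be only moderately extended, since the lone pair on N6 was thought to become available only once the methyl is largely gone. The forecaster concluded that C9-N6 would be further from its reactant state than N8-C3.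

Now the geometry of the saddle point. The calculation gives 2.04 Å for C9-N8 and 2.27 Å for C9-N6 and 1.59 Å for N8-C3 at the transition state. On the breaking bond to the methyl carbon: the forecast of 2.05 Å for C9-N6 was 0.22 Å too short. On the breaking bond at C3: the forecast of 1.85 Å for N8-C3 was 0.26 Å too long.

How far has each bond come? A word on definitions: by bond order is meant the Wiberg bond order in the IAO basis, by charge the IAO charge, at B3LYP-D3(BJ)/def2-SVP on the data set's geometries. The calculation gives C9-N6 with a bond order of 0.45 at the transition state and C9-N8 with a bond order of 0.46. On the methyl side, C9-N6 stands at 56% of its change in bond order, and C9-N8 stands at 45% of its change in bond order. At the other side of the ring, N8-C3 stands at 17% of its change in bond order. On the two breaking bonds: the blind forecast that C9-N6 would be further along than N8-C3 at the transition state holds: C9-N6 is further along than N8-C3 at the transition state. The bond that turns into the imine shows up as C3-N6 with a bond order of 1.18 at the transition state. Over the whole ring, the three forming and breaking bonds have made 39% of their change in bond order on average, and this is an early transition state.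

Where does the charge sit in this ring? The calculation puts -0.60 e on N6 at the transition state and -0.31 e on C9, next to 0.10 e on C3 and 0.03 e on N8.

Only now the energies. Convention for these notes: unless something else is named, an energy here is an electronic energy at B3LYP-D3/TZVP in the gas phase, and a barrier is counted from the reactant as the data set optimised it on its own. The RGD1 data set gives the energies, at B3LYP-D3/TZVP; ours, on the set's geometries, are the bond orders and charges, at B3LYP-D3(BJ)/def2-SVP; the set assigned the saddle point to this reaction with a trained classifier, and it reports no path followed from it at a DFT level. How high is the climb? The calculation gives an 83.1 kcal/mol barrier in electronic energy at B3LYP-D3/TZVP in the gas phase (above the reactant as the data set optimised it on its own). On the barrier: the blind forecast of 48.0 kcal/mol for the barrier in electronic energy at B3LYP-D3/TZVP in the gas phase (above the reactant as the data set optimised it on its own) was 35.1 kcal/mol too low. How do the two sides compare? The calculation gives a 10.4 kcal/mol reaction energy in electronic energy at B3LYP-D3/TZVP in the gas phase (between the molecules of the two sides, each as the data set optimised it on its own). For the way back, imine plus methylated triamine, the calculation gives a reverse barrier of 72.6 kcal/mol in electronic energy at B3LYP-D3/TZVP in the gas phase (above the separate products, each as the data set optimised it on its own).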